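In `O=c1[cH:5][cH:8][cH:4][c:9](C(F)(F)F)o1` the ring holds six atoms: the ring oxygen, the carbonyl carbon, C5, C8, C4 and C9. C9 sits next to the ring oxygen and bears the trifluoromethyl group, while C5 sits next to the carbonyl carbon. In `[CH:2]#[C:6]OC` the triple bond joins C6, which bears the methoxy group, to C2, which bears hydrogen. The step as drawn is `O=c1o[c:9](C(F)(F)F)[cH:4][cH:8][cH:5]1.CO[C:6]#[CH:2]>>CO[C:6]1=[CH:2][C@@:9]2(C(F)(F)F)OC(=O)[C@@H:5]1[CH:8]=[CH:4]2`. The step drawn here, read from left to right, is a Diels-Alder reaction of a 2-pyrone with an alkyne. Two bonds form, C5-C6 and C9-C2, and none breaks in the step as drawn. In the product `CO[C:6]1=[CH:2][C@:9]2(C(F)(F)F)[CH:4]=[CH:8][C@H:5]1C(=O)O2`, C5 and C9 are joined by three bridges: the ester bridge, the pair C8 and C4, and the pair C6 and C2.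

From these structures the forecaster reasoned that the pyrone would be the electron-poor partner and the alkyne the electron-rich one. It argued that the trifluoromethyl group would pull density from C9 and that the methoxy group would make C2 the nucleophilic end. The forecaster concluded that C9-C2 should change ahead of C5-C6 and that the path should run through one transition state in a single stage. The forecaster expected a cost for the loss of stabilisation in the diene and for the puckering of the ring. It expected the polar match to lower the barrier, and it settled on a figure from that balance. The transition state should, in its view, be central.

The calculation now speaks to each of these points. The level is B3LYP-D3(BJ)/def2-SVP in the gas phase and the energies are given in electronic energy, unless something else is named; a barrier is counted from the complex of the two partners. Charges are IAO charges and bond orders are Wiberg bond orders in the IAO basis.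

For the contacts C5-C6 and C9-C2, 2% into the stretch of the path in which the bonds change, the electronic energy at B3LYP-D3(BJ)/def2-SVP in the gas phase stands at 16.1 kcal/mol above the complex of the two partners; C5-C6 is 2.71 Å long (bond order 0.04), C9-C2 is 2.53 Å long (0.07).

Where does the transition state lie? The transition state comes at 36% of the stretch of the path in which the bonds change. The blind forecast that the transition state would be central does not hold: judged by how far the bond changes have come at the transition state, 30% on average (under 40% early, over 60% late), the transition state is early; the per cent of the stretch says where it lies on the way, which is another measure.

How high is the climb to that point? With the energies recomputed on these geometries, the calculation arrives at a 27.1 kcal/mol barrier in electronic energy above the complex of the two partners at ωB97M-V/def2-TZVP//B3LYP-D3(BJ)/def2-SVP in the gas phase. The geometry's own level gives a 25.3 kcal/mol barrier in electronic energy above the complex of the two partners at B3LYP-D3(BJ)/def2-SVP in the gas phase. The blind forecast of 18.0 kcal/mol for the barrier in electronic energy above the complex of the two partners at B3LYP-D3(BJ)/def2-SVP in the gas phase lies 7.3 kcal/mol under the calculated value.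

Do the two new bonds change together or one after the other? C9-C2 reaches half of its change at 46% of the stretch of the path in which the bonds change, and C5-C6 reaches half of its change at 54% of that stretch. The blind forecast that C9-C2 would change before C5-C6 along the path has the numbers leaning in its favour: they put C9-C2 ahead, though not by enough on every measure for a firm call. Regarding the course of the path as a whole, the forecast that the path would run in one stage holds: along the path the bonds change in one stage.

Then, for C5-C6 and C9-C2 again, 99% into the stretch of the path in which the bonds change, the electronic energy at B3LYP-D3(BJ)/def2-SVP in the gas phase stands at 26.4 kcal/mol below the complex of the two partners; C5-C6 is 1.63 Å long (bond order 0.90), C9-C2 is 1.60 Å long (0.95). At 99% of that stretch the path is not yet at its end: the energy there lies 14.8 kcal/mol above the minimum at the product end of the path. The calculation finds a -41.2 kcal/mol reaction energy in electronic energy between the minima at the two ends of the path at B3LYP-D3(BJ)/def2-SVP in the gas phase.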